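Bonds to make in `C/[N+:6]([CH2-:7])=[CH:1]/C#N.CCO[C:3]#[CH:9]>>CCO[C:3]1=[CH:9][CH2:7][N:6](C)[C@@H:1]1C#N`: C1-C3 and C7-C9; none has to break outright. As drawn, from left to right, this step is a 1,3-dipolar cycloaddition of an azomethine ylide to an alkyne.

Taking the partners one at a time. The ylide `C/[N+:6]([CH2-:7])=[CH:1]/C#N` has three reacting heavy atoms in a row, C1, N6 and C7, and it carries two formal charges: plus on N6, minus on C7. N6 also bears a methyl group, which stays out of the reaction as drawn, and it has a double bond to C1. C7 is a methylene end with two hydrogens. C1, the other end, has one hydrogen and a cyano group.

The alkyne `CCO[C:3]#[CH:9]` brings two reacting carbons joined by a triple bond. C3 bears an ethoxy group through its oxygen, and C9 bears a hydrogen, so the two alkyne carbons carry different substituents.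

Now the pairing, which is worth writing down carefully. C1-C3 forms, linking the cyano-bearing carbon of the ylide to the ethoxy-bearing carbon of the alkyne. C7-C9 forms, linking the methylene end to the alkyne carbon with the hydrogen. C3-C9 drops to a double bond, and C1-N6 to a single bond.

What is new in `CCO[C:3]1=[CH:9][CH2:7][N:6](C)[C@@H:1]1C#N` is a five-membered ring of C1, C3, C9, C7 and N6, with an enol ether double bond inside it. Both formal charges are gone, and N6 is a neutral ring amine nitrogen. C1 is now a saturated stereocentre bearing its hydrogen and cyano group, drawn as one defined configuration.

Both barriers are electronic energies in the gas phase, counted from the complex of the two partners, on geometries from B3LYP-D3(BJ)/def2-SVP. Counted from the separated molecules this step's barrier at B3LYP-D3(BJ)/def2-SVP is 0.6 kcal/mol: the two first bind to a complex 8.2 kcal/mol below them, and it is from that complex that the climb to the saddle point starts; so the barriers here count from it. The depth of the complex is no sharp number here: in a double-zeta basis close partners borrow each other's basis functions, and that lowers both the complex and the transition state by a few kcal/mol against the separated molecules. 8.8 kcal/mol at B3LYP-D3(BJ)/def2-SVP, 9.2 kcal/mol at ωB97M-V/def2-TZVP: this step's barrier moves by +0.4 kcal/mol between the two. Among the 137 steps of its class computed alike the median move is +1.1 kcal/mol; between 0.0 kcal/mol and +1.7 kcal/mol lie eight of ten: this step lies inside that span. A next step of this class computed alike: its barrier at B3LYP-D3(BJ)/def2-SVP plus the class's median, give or take 1.1 kcal/mol, is what to expect at ωB97M-V/def2-TZVP: it held in eight of ten or more of these steps. For this step the sum is 9.9 kcal/mol and the barrier at ωB97M-V/def2-TZVP 9.2 kcal/mol: 0.7 kcal/mol apart, within the allowance; without the median added the miss is 0.4 kcal/mol; this step is itself among the 137 steps counted.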